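What could the forecaster see, and what not? I start there. It had the two drawn structures, the list of bonds that change, and the method to be used. It had no energy, no distance, no bond order from the calculation.

I read the structures myself. The reactant is `CO[Si](OC)(OC)[C@H:1]([CH:3]=[CH2:8])[O:6][C:5]#[N:4]`. C1 carries the trimethoxysilyl group, the vinyl group and the cyanate oxygen O6. The product is `CO[Si](OC)(OC)/[CH:1]=[CH:3]\[CH2:8][N:4]=[C:5]=[O:6]`. Now the nitrogen sits on C8 and the silyl group sits on an alkene carbon. N4-C8 forms. O6-C1 breaks. C1-C3 rises to a double bond. C3-C8 drops to a single bond. N4-C5 drops from a triple to a double bond. C5-O6 rises to a double bond. The reacting atoms O6, C5, N4, C8, C3 and C1 close a ring of six at the transition state.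

Now the forecast, step by step. The forecaster reasoned that a cyclic shift of this kind would need no ionic intermediate. It expected a large driving force, since the isocyanate should be much the more stable partner of the cyanate. It also expected the new double bond next to silicon to add to that. From such an energy release the forecaster inferred that the transition state should come early. The forecaster thought the silyl group would tolerate some positive charge at C1, so that O6 should leave with some ease. It expected the stretched O6-C1 bond to be the shorter of the two contacts, and it expected N4-C8 to be somewhat longer than that. The barrier was expected to be one that allows rearrangement near ambient conditions.

I commit to that retelling and move on to the geometry. I take the breaking bond to begin with. The path starts with an O6-C1 distance of 1.50 Å at the reactant end of the path, and the optimised saddle point has an O6-C1 distance of 2.03 Å at the transition state. The forecast of 1.97 Å for O6-C1 was 0.06 Å too short, which counts as a hit.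

Next, the new bond. The saddle point shows an N4-C8 distance of 2.54 Å, against an N4-C8 distance of 1.44 Å at the product end of the path. For this contact, the blind forecast of 2.12 Å for N4-C8 at the transition state was 0.42 Å too short.

How far have the bonds come? I need a convention here: by bond order is meant the Wiberg bond order in the IAO basis, by charge the IAO charge, at B3LYP-D3(BJ)/def2-SVP. I find a bond order of 0.35 for O6-C1 at the transition state and a bond order of 0.15 for N4-C8. In terms of progress, O6-C1 stands at 57% of its change in bond order, and N4-C8 stands at 15% of its change in bond order. I note the mean as well: the two forming and breaking bonds have made 36% of their change in bond order on average. On where the saddle point lies, the blind forecast that the transition state would be early holds: the saddle point is early.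

One check on the mode. The structure has a single imaginary frequency of 233i cm-1.

Only the energies remain. The convention comes before them: barriers are counted from the reactant at its lowest located minimum; unless something else is named they are given in electronic energy, in the gas phase, at ωB97M-V/def2-TZVP//B3LYP-D3(BJ)/def2-SVP. The overall change is a reaction energy in electronic energy between the separate, relaxed molecules of the two sides at ωB97M-V/def2-TZVP//B3LYP-D3(BJ)/def2-SVP in the gas phase that comes to -30.7 kcal/mol. The climb is a barrier in electronic energy above the reactant at its lowest located minimum at ωB97M-V/def2-TZVP//B3LYP-D3(BJ)/def2-SVP in the gas phase that comes to 14.8 kcal/mol. As to that height, the blind forecast of 21.0 kcal/mol for the barrier in electronic energy above the reactant at its lowest located minimum at ωB97M-V/def2-TZVP//B3LYP-D3(BJ)/def2-SVP in the gas phase was 6.2 kcal/mol too high.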